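`CC(C)/[CH:5]=[S+:4]/[O-:8].CCS[CH:1]=[CH2:6]`

Exam question: trace the step below from its reactant end to its product end, say where its transition state lies, and say how the two new bonds keep pace with each other.

The bonds to be made are C5-C1 and O8-C6, and the reaction as drawn is `CC(C)/[CH:5]=[S+:4]/[O-:8].CCS[CH:1]=[CH2:6]>>CCS[C@H:1]1[C@H:5](C(C)C)[S:4][O:8][CH2:6]1`. Nothing is drawn as broken outright: C5-S4 drops to a single bond, and C1-C6 drops to a single bond. S4-O8 is drawn as a single bond on both sides. In the sulfine, C5 carries one hydrogen and the isopropyl group and is joined by a double bond to S4. S4 bears the formal positive charge and is joined to O8, which bears the formal negative charge. The three atoms C5, S4 and O8 make up the dipole, with S4 as its middle atom. In the alkene, C1 carries one hydrogen and the ethylthio group, and C6 is the methylene end. The drawing thus pairs the carbon end of the dipole, C5, with the substituted alkene carbon C1, and the oxygen end, O8, with the methylene end C6. The product holds a ring of five atoms, C1, C5, S4, O8 and C6, with the isopropyl group on C5 and the ethylthio group on C1, and it carries no formal charges. At the transition state the reacting atoms form a ring of five atoms, and the arrangement is exo, with the ethylthio group as the reference group.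

As drawn, from left to right, this step is a 1,3-dipolar cycloaddition of a sulfine (a thiocarbonyl oxide) to an alkene. This sulfine has two forms, and this step starts from the one with the larger group on carbon across from the oxygen; its barrier and reaction energy count from that form alone.

Here the level is B3LYP-D3(BJ)/def2-SVP in the gas phase, energies are told in electronic energy and a barrier is measured from the complex of the two partners, save where something else is named. As for the bonds, by bond order is meant the Wiberg bond order in the IAO basis, by charge the IAO charge.

The atoms to look at are C5 and C1 on one side and O8 and C6 on the other: at 27% of the stretch of the path in which the bonds change, the electronic energy at B3LYP-D3(BJ)/def2-SVP in the gas phase is 14.5 kcal/mol above the complex of the two partners, with C5-C1 at 2.48 Å (bond order 0.14), O8-C6 at 2.30 Å (0.15).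

Where does the transition state lie? The transition state is reached at 49% of the stretch of the path in which the bonds change. The calculation puts the climb to this transition state at a 19.2 kcal/mol barrier above the complex of the two partners, in electronic energy at B3LYP-D3(BJ)/def2-SVP in the gas phase. Beside it stands a 27.5 kcal/mol barrier above the complex of the two partners, in electronic energy at ωB97M-V/def2-TZVP//B3LYP-D3(BJ)/def2-SVP in the gas phase.

Which of the two new bonds has come further there? O8-C6 and C5-C1 are about equally far along at the transition state. How much of their change in bond order have they made at that point? The two forming bonds have made 38% of their change in bond order at the transition state, on average: by that measure (under 40% early, over 60% late) it is early; where it lies on the way, in per cent of the stretch, is another measure.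

Do C5-C1 and O8-C6 change together or one after the other? Along the path O8-C6 and C5-C1 change together. Along the path the bonds change in one stage. For the two new bonds, C5-C1 is half changed at 57% of the stretch of the path in which the bonds change, and O8-C6 is half changed at 56% of that stretch.

Once more the atoms to look at are C5, C1, O8 and C6: at 96% of the stretch of the path in which the bonds change, the electronic energy at B3LYP-D3(BJ)/def2-SVP in the gas phase is 17.4 kcal/mol below the complex of the two partners, with C5-C1 at 1.75 Å (bond order 0.90), O8-C6 at 1.56 Å (0.90). At 96% of that stretch the path is not yet at its end: the energy there lies 16.1 kcal/mol above the minimum at the product end of the path. The step has a reaction energy that comes to -33.5 kcal/mol between the minima at the two ends of the path, in electronic energy at B3LYP-D3(BJ)/def2-SVP in the gas phase. The def2-SVP basis is too small for the bonds of oxidised sulfur. With the geometries unchanged, a better level, ωB97M-V/def2-TZVP, gives this step a reaction energy of -27.7 kcal/mol.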